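`C[BH-:9](C)[O+:5]=[C:7](C)Cc1ccco1`

The boron atom B9 carries two methyl groups and one hydrogen, H9, and is bonded to the oxygen O5. At the other end of O5 stands the carbon C7, which carries a methyl group and a methylene group, and that methylene group links C7 to a furan ring. With its labels, the step reads `C[BH-:9](C)[O+:5]=[C:7](C)Cc1ccco1>>C[B:9](C)[O:5][C@@H:7](C)Cc1ccco1`. As drawn, from left to right, this step is a hydride shift from boron to carbon in the Lewis adduct of a borane and a carbonyl compound.

In the reactant, B9 has four bonds, to two methyl carbons, to H9 and to O5, and it bears the formal negative charge. O5 bears the formal positive charge and is joined to C7 by a double bond. C7 has three neighbours: O5, the methyl carbon and the methylene carbon. The furan ring has five ring atoms, four carbons and one oxygen, and the methylene carbon is attached to a ring carbon next to the ring oxygen. This ring carries no labels, and none of its bonds changes in the step; the two bonds from boron to its methyl groups and the link from C7 to the methylene carbon also stand as drawn on both sides. Between the named atoms, H9-C7 forms and B9-H9 breaks, so H9 changes its partner from boron to carbon. C7-O5 drops to a single bond. B9-O5 is drawn as a single bond on both sides. In the product, C7 bears four different groups, the former H9, O5, the methyl group and the methylene group, and is a stereocentre. B9 now has three bonds, and neither B9 nor O5 bears a formal charge.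

Gas phase, electronic energies, barriers from the reactant at its lowest located minimum; the geometries come from B3LYP-D3(BJ)/def2-SVP. The barrier of this step: 10.2 kcal/mol at M06-2X/def2-TZVP; 10.3 kcal/mol at ωB97M-V/def2-TZVP; the move, +0.1 kcal/mol. Eight of ten of the 120 steps of its class computed alike show a move between -0.3 kcal/mol and +0.4 kcal/mol, with a median of 0.0 kcal/mol: this step lies inside that span. Between M06-2X/def2-TZVP and ωB97M-V/def2-TZVP the class's median move is small, 0.0 kcal/mol: on a next step of this class computed alike it is the allowance that counts: 0.4 kcal/mol around the barrier at M06-2X/def2-TZVP with the median added, as in eight of ten or more of these steps. This step's own sum, 10.2 kcal/mol, misses its barrier at ωB97M-V/def2-TZVP by 0.1 kcal/mol: within the allowance; without the median added the miss is 0.1 kcal/mol; this step is itself among the 120 steps counted.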